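Let us start at the board with the reaction as drawn: `CC(=O)[N-:6][N+:7](C)=[CH2:9].C/[CH:3]=[CH:5]/C#N>>CC(=O)[N:6]1[N:7](C)[CH2:9][C@H:3](C)[C@H:5]1C#N`. We read the groups first. N6 bears the acetyl group and a formal negative charge. N7 next to it bears a methyl group and a formal positive charge, and the methylene end C9 is double-bonded to N7. On the alkene, C3 bears a methyl group and C5 a cyano group.

The step drawn here, read from left to right, is a 1,3-dipolar cycloaddition of an azomethine imine to an alkene.

C9-C3 forms, N6-C5 forms, C9-N7 drops to a single bond and C3-C5 drops to a single bond. The product as drawn carries a five-membered ring.

How high should the climb be? From the structures one would expect the cyano group to lower the empty orbital of the alkene. The forecaster reasoned that the filled orbital of the dipole should feed that empty orbital. It thought that the acetyl group on N6 would blunt the nucleophilicity there, so the barrier should not be especially low. The methyl group on C3 should hinder the approach of C9, and a trans-disubstituted alkene should react more sluggishly than a monosubstituted one. For the far end of the step, the forecaster reasoned that turning two pi bonds into two sigma bonds should be strongly downhill. It thought that losing the charge spread over the acetylated dipole would trim that gain, and that the two adjacent trans stereocentres would trim it further.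

Now we need our convention. What follows is electronic energy at ωB97M-V/def2-TZVP on geometries from B3LYP-D3(BJ)/def2-SVP in the gas phase wherever nothing else is named, with each barrier counted from the separated molecules.

The calculation finds, for the endo saddle point, a barrier in electronic energy above the separated molecules at ωB97M-V/def2-TZVP//B3LYP-D3(BJ)/def2-SVP in the gas phase that comes to 11.3 kcal/mol. The blind forecast of 15.0 kcal/mol for the barrier in electronic energy above the separated molecules at ωB97M-V/def2-TZVP//B3LYP-D3(BJ)/def2-SVP in the gas phase came out 3.7 kcal/mol too high.

That is the bare electronic figure, and we now go through the other kinds of energy on the same saddle point. With zero-point energy we write a barrier in electronic energy with zero-point energy above the separated molecules at ωB97M-V/def2-TZVP//B3LYP-D3(BJ)/def2-SVP in the gas phase that comes to 12.8 kcal/mol.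

The enthalpy of activation is the heat content of the saddle point minus that of the separated molecules, with vibrational energy, thermal energy and the pressure-volume term included. Here we have a barrier in enthalpy above the separated molecules at ωB97M-V/def2-TZVP//B3LYP-D3(BJ)/def2-SVP in the gas phase that comes to 12.1 kcal/mol. Going from electronic energy to enthalpy at B3LYP-D3(BJ)/def2-SVP in the gas phase moves the barrier, counted from the separated molecules, by 0.9 kcal/mol, which counts as about the same.

Free energy comes next, and the computed value is a barrier in free energy (harmonic, 1 atm) above the separated molecules at ωB97M-V/def2-TZVP//B3LYP-D3(BJ)/def2-SVP in the gas phase that comes to 26.3 kcal/mol. Going from electronic energy to free energy (harmonic, 1 atm) at B3LYP-D3(BJ)/def2-SVP in the gas phase raises the barrier, counted from the separated molecules, by 15.0 kcal/mol. The treatment of low modes gives a barrier in free energy (low modes after Grimme, 1 atm) above the separated molecules at ωB97M-V/def2-TZVP//B3LYP-D3(BJ)/def2-SVP in the gas phase that comes to 26.5 kcal/mol.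

The standard state is the last thing on our list. The harmonic treatment has a barrier in free energy (harmonic, 1 M) above the separated molecules at ωB97M-V/def2-TZVP//B3LYP-D3(BJ)/def2-SVP in the gas phase that comes to 24.4 kcal/mol. The low-mode treatment has a barrier in free energy (low modes after Grimme, 1 M) above the separated molecules at ωB97M-V/def2-TZVP//B3LYP-D3(BJ)/def2-SVP in the gas phase that comes to 24.6 kcal/mol.

Where does the step lead? The path ends with a -39.1 kcal/mol reaction energy in electronic energy between the minima at the two ends of the path at ωB97M-V/def2-TZVP//B3LYP-D3(BJ)/def2-SVP in the gas phase. The geometry level has a -33.8 kcal/mol reaction energy in electronic energy between the minima at the two ends of the path at B3LYP-D3(BJ)/def2-SVP in the gas phase. The two sides have a -40.3 kcal/mol reaction energy in electronic energy between the separate, relaxed molecules of the two sides at ωB97M-V/def2-TZVP//B3LYP-D3(BJ)/def2-SVP in the gas phase. The blind forecast of -36.0 kcal/mol for the reaction energy in electronic energy between the separate, relaxed molecules of the two sides at ωB97M-V/def2-TZVP//B3LYP-D3(BJ)/def2-SVP in the gas phase came out 4.3 kcal/mol too high.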